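How high is the barrier to turning the thiophene against the pyridine in this molecule? We put the structure on the board. `[N:11]1([c:6]2c(Cl)cn[cH:8][c:7]2-[c:5]2[cH:10]cs[c:2]2[CH:1]=O)[CH2:9]CC2(CCNC2=O)CC1` The moving part is the bond C5-C7, which joins a thiophene carbon to a pyridine carbon. The step is a rotation around the bond between two aromatic rings, by way of the flat form. Everything that follows comes from a single path, computed along this bond. The origin of both energies and geometries is the neural network potential OrbMol v2. We now walk around the bond and name the neighbours. Around C5-C7, C2 bears an acyl carbon, C10 bears a hydrogen, C6 bears a nitrogen substituent and C8 bears a hydrogen. On the thiophene, the acyl carbon belongs to a formyl group that holds H1, and C2 is bonded to the ring sulfur, while C10 holds H10. On the pyridine, C8 holds H8 and stands beside the ring nitrogen, and the carbon on the far side of C6 carries chlorine. The nitrogen on C6 is N11, part of a piperidine, and the opposite corner of that piperidine is a spiro carbon shared with a lactam ring.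

The drawing leaves several things open, and we write them up as questions. Which edge of the thiophene meets which edge of the pyridine? How tight are the contacts on each edge? Does the piperidine stay still during the passage? How high is the top, and where does the path finish? The potential aims to copy ωB97M-V with def2-TZVPD.

We follow the angle about the bond first. At the start the twist about C5-C7 is about 70°, at the saddle point 7°, at the end about 65°. At the saddle point the dihedral angle C2-C5-C7-C6 comes to 171°. Now we pair up the edges. At the saddle point C2 faces C8 and C10 faces C6. On the edge where C2 faces C8, the closest contact at the saddle point is H1···H8 at 1.72 Å. Where C10 passes C6, the nearest approach is H10···N11 at 2.15 Å. We also check the pyridine's outer angle at the axis carbon. The angle C5-C7-C8 reads 119° at the saddle, against 120° at the start and 120° at the end. Our third question has its answer in the piperidine. A turn about C6-N11 comes with the motion.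

Now we turn to the energies. The scale is gas-phase electronic energy, from the first minimum, where nothing else is named. The path gives a climb of 14.6 kcal/mol in electronic energy to the saddle point, and the thermal treatment gives a free energy barrier of 15.3 kcal/mol at 298 K (low modes treated after Grimme). The path was traced from one initial conformer. The end of the path carries the drawing of the start, and we compare the two. The end lies at 0.1 kcal/mol in electronic energy against the start, which counts as level. In free energy at 298 K the end lies at 0.0 kcal/mol against the start. The board still offers another way through, with the edges exchanged. Only this passage was computed, not the one that brings C2 past C6.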